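Start with me at the drawing, `C[C@@H:4](OC(F)(F)F)/[CH:7]=[CH:6]\[CH:1]=[CH2:9]`, and find the reacting atoms. C4 is a saturated carbon that carries four things: a methyl group, an oxygen that bears a trifluoromethyl group, the hydrogen H4, and the chain that starts at C7. Along that chain you read a double bond C7-C6, a single bond C6-C1 and a terminal double bond C1-C9, where C9 is a methylene end. What sits on the inner carbons C7, C6 and C1? One hydrogen each and nothing else.

Now look at the product, `C/[C:4](OC(F)(F)F)=[CH:7]\[CH:6]=[CH:1]/[CH3:9]`. Where is H4? It stands on C9, which has become a methyl group. So H4-C4 breaks and H4-C9 forms. The chain redraws itself to suit: C4-C7 rises to a double bond, C7-C6 drops to a single bond, C6-C1 rises to a double bond, C1-C9 drops to a single bond. The oxygen with its trifluoromethyl group and the methyl group stay on C4, which is now an alkene carbon. One hydrogen travels from one end of the five-carbon chain to the other, in the same step.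

The saddle point for this shift and the minima on both sides were optimised at B3LYP-D3(BJ)/def2-SVP in the gas phase; each of the two further levels is a single point on those geometries. That leaves you with questions. How high is the barrier? By how much does the number differ when the level is exchanged?

Before any energy, the convention: unless something else is named, an energy here is an electronic energy at B3LYP-D3(BJ)/def2-SVP in the gas phase, and a barrier is counted from the reactant at its lowest located minimum.

Take the shifts before the barriers. Keeping to the small basis, set against B3LYP-D3(BJ)/def2-SVP, B3LYP/6-31G(d)//B3LYP-D3(BJ)/def2-SVP raises the barrier, counted from the reactant at its lowest located minimum, by 3.2 kcal/mol, both in electronic energy in the gas phase (this shift includes the effect of dropping the dispersion correction). And with the triple-zeta basis? Here, set against B3LYP-D3(BJ)/def2-SVP, B3LYP-D3(BJ)/def2-TZVP//B3LYP-D3(BJ)/def2-SVP raises the barrier, counted from the reactant at its lowest located minimum, by 2.1 kcal/mol, both in electronic energy in the gas phase.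

Now you can have the barriers themselves for this hydrogen shift, in the same order: on the geometries optimised at B3LYP-D3(BJ)/def2-SVP, the saddle point's and those of the minima on both sides, the barrier in electronic energy above the reactant at its lowest located minimum in the gas phase comes to 34.1 kcal/mol at B3LYP-D3(BJ)/def2-SVP, 37.3 kcal/mol at B3LYP/6-31G(d) and 36.3 kcal/mol at B3LYP-D3(BJ)/def2-TZVP.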